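Which groups sit on or next to the reacting atoms? The step as drawn is `CC(C)C[C:5](/[CH:6]=[CH:2]\[CH:7]=[CH:4]\C)=[C:3]=O>>CC(C)C[C:5]1=[CH:6][CH:2]=[CH:7][C@@H:4](C)[C:3]1=O`.

The step drawn here, read from left to right, is a six-electron ring closure of a dienylketene to a cyclohexa-2,4-dienone.

What is the molecule on the left? The reactant, `C/[CH:4]=[CH:7]/[CH:2]=[CH:6]\[C:5](=[C:3]=O)CC(C)C`, is an open chain. C3 is the ketene carbon that bears the oxygen, and it is doubly bonded to C5. C5 carries an isobutyl group and the chain of C6, C2, C7 and C4. That chain is drawn with a double bond at C6-C2 and another at C7-C4. C4, the end of the chain, bears a methyl group and one hydrogen.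

What is the molecule on the right? The product, `CC(C)C[C:5]1=[CH:6][CH:2]=[CH:7][C@@H:4](C)[C:3]1=O`, is a ketone with a six-membered carbon ring. C3 is its carbonyl carbon, bonded to both C4 and C5. C4 is a stereocentre, drawn with one configuration.

Which bonds differ between the two sides? C3-C4 forms, the one new bond of the drawing. C5-C6 rises to a double bond. C2-C7 rises to a double bond. C3-C5 drops to a single bond. C6-C2 drops to a single bond. C7-C4 drops to a single bond. Between no pair of atoms is a bond gone outright.

Both levels are run on one set of geometries, from B3LYP-D3(BJ)/def2-SVP; each reaction energy is taken between the reactant and the product, each at its lowest located minimum; all energies are electronic energies in the gas phase.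

At B3LYP-D3(BJ)/def2-SVP this step's reaction energy is -27.5 kcal/mol; at B3LYP-D3(BJ)/def2-TZVP it is -23.7 kcal/mol; the shift is +3.8 kcal/mol.

Among the 127 steps counted for this class, shifts run from +2.5 kcal/mol to +4.2 kcal/mol in eight cases of ten, with a median of +3.3 kcal/mol; this step, one of those counted, lies inside that span.

On a further step of the class, the class's rule gives its reaction energy at B3LYP-D3(BJ)/def2-TZVP as the one at B3LYP-D3(BJ)/def2-SVP plus 3.3 kcal/mol; the margin is 0.9 kcal/mol (how far the span above reaches from its median); the margin tells how well the one level can stand in for the other in this class, not how accurate either is.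

For this step the rule yields -27.5 kcal/mol plus 3.3 kcal/mol, that is -24.2 kcal/mol, against -23.7 kcal/mol at B3LYP-D3(BJ)/def2-TZVP, 0.5 kcal/mol away, inside the margin.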